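How high is the barrier in `CC[C@@H](C)[c:5]1[n:4][s:2][c:7](=O)[o:8]1>>CC[C@@H](C)[C:5]#[N+:4][S-:2].O=[C:7]=[O:8]`, and what does its transition state look like?

Seeing only these structures, the forecaster thought that a ring giving off a very stable small molecule would pay a large price up front. As drawn, from left to right, this step is a loss of carbon dioxide from a 1,3,4-oxathiazol-2-one to a nitrile sulfide.

Before we follow that thought any further, look with me at what is drawn. The reactant is a five-membered ring. Walk around it slowly: C5 is bonded to N4, N4 to S2, S2 to C7, C7 to O8, and O8 back to C5. C7 also bears a carbonyl oxygen. C5 carries the branched alkyl group with its stereocentre, and that group stands unchanged on both sides of the arrow. On the product side there are two molecules. One is carbon dioxide, built from C7, O8 and the carbonyl oxygen. The other is a chain of C5, N4 and S2, with a triple bond between C5 and N4, a formal positive charge on N4 and a formal negative charge on S2. So two ring bonds must break, C5-O8 and S2-C7.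

Now you can follow the reasoning. The forecaster expected delocalisation in the ring to be lost and a high-energy dipole to appear. It expected the gain from the two double bonds of carbon dioxide to arrive mostly past the transition state. The forecaster concluded that the transition state would be late. The forecaster inferred a figure for the barrier from that same up-front price. The two bonds were not expected to break in unison. The forecaster reasoned that S2-C7 was the longer and weaker bond. It expected sulfur to accept the negative charge readily. S2-C7 should therefore be the bond stretched furthest at the transition state. Since C5-O8 should start out shorter and stiffer, the forecaster expected it to lag behind yet also lengthen as the triple bond between C5 and N4 developed.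

With those expectations written down, we can open the calculation, and we begin with your first question. Unless something else is named, an energy here is an electronic energy at ωB97M-V/def2-TZVP on geometries from B3LYP-D3(BJ)/def2-SVP in the gas phase, and a barrier is counted from the minimum at the reactant end of the path. The climb comes out as a barrier of 38.2 kcal/mol in electronic energy above the minimum at the reactant end of the path at ωB97M-V/def2-TZVP//B3LYP-D3(BJ)/def2-SVP in the gas phase. The blind forecast of 33.0 kcal/mol for the barrier in electronic energy above the minimum at the reactant end of the path at ωB97M-V/def2-TZVP//B3LYP-D3(BJ)/def2-SVP in the gas phase was 5.2 kcal/mol too low. The step as a whole carries a 16.2 kcal/mol reaction energy in electronic energy between the minima at the two ends of the path at ωB97M-V/def2-TZVP//B3LYP-D3(BJ)/def2-SVP in the gas phase.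

Now to your second question, the geometry at the top of that climb. The saddle point has a single imaginary frequency of 410i cm-1, and the path has a single stage. Take the carbon-oxygen bond in the ring, which runs from a C5-O8 distance of 1.37 Å at the reactant end of the path to a C5-O8 distance of 2.04 Å at the transition state. The forecast of 1.95 Å for C5-O8 was 0.09 Å too short, which counts as a hit. Next comes the sulfur-carbon bond, with an S2-C7 distance of 1.79 Å at the reactant end of the path and then an S2-C7 distance of 2.18 Å at the transition state. The forecast of 2.35 Å for S2-C7 was 0.17 Å too long.

Lengths alone leave open how much of each bond remains, and for that we need two definitions of terms. By bond order is meant the Wiberg bond order in the IAO basis, by charge the IAO charge, at B3LYP-D3(BJ)/def2-SVP. The saddle point has C5-O8 with a bond order of 0.27 at the transition state and S2-C7 with a bond order of 0.54. On the side of the bonds that gain order, it has C5-N4 with a bond order of 2.29 and C7-O8 with a bond order of 1.54.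

The motion across the top can be read as well. Of the stretching of the two breaking bonds in the imaginary mode, C5-O8 makes up 64%. Along the path C5-O8 changes before S2-C7.

The charges deserve a look, each atom beside its own starting value. O8 goes from -0.30 e on O8 at the reactant end of the path to -0.44 e on O8 at the transition state. C7 goes from 0.36 e on C7 at the reactant end of the path to 0.51 e on C7 at the transition state. S2 has 0.33 e on S2 at the reactant end of the path and then 0.09 e on S2 at the transition state.

One thing remains: how far along the path does this saddle point stand? C5-O8 has made 74% of its change in bond order, and S2-C7 has made 49% of its change in bond order. The blind forecast that S2-C7 would be stretched furthest, with C5-O8 lagging behind, does not hold. On average the two breaking bonds stand at 62% of their change in bond order. The blind forecast that the transition state would be late holds: the transition state is late.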